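In `c1ccc([C:4]([CH:9]=[C:8]=[O:5])=[O:2])cc1.COC(=O)[CH:7]=[O:6]>>COC(=O)[C@H:7]1[O:2][C:4](c2ccccc2)=[CH:9][C:8](=[O:5])[O:6]1`, the bonds to be made are O2-C7 and C8-O6. The step drawn here, read from left to right, is a [4+2] cycloaddition of an alpha-oxoketene with a carbonyl compound to a 1,3-dioxin-4-one.

What does each molecule bring to these two bonds? The left-hand molecule holds the chain O2, C4, C9, C8, O5. C4 is a ketone carbon: it carries the phenyl ring, a double bond to O2 and a single bond to C9. C9 bears one hydrogen and a double bond to C8. C8 is the ketene carbon, with double bonds to C9 and to O5 and no other substituent. The right-hand molecule is an aldehyde with the reacting double bond C7-O6. C7 bears one hydrogen and the ester group, and the ester group stays as drawn.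

Which atoms meet? The ketone oxygen O2 bonds to the aldehyde carbon C7, and the aldehyde oxygen O6 bonds to the ketene carbon C8.

Does any bond break outright? None does: every other change lies between atoms that stay joined. O2-C4 drops to a single bond, C4-C9 rises to a double bond, C9-C8 drops to a single bond and C7-O6 drops to a single bond. O5-C8 is drawn double on both sides of the arrow.

What is new in the product? A six-membered ring runs through O2, C4, C9, C8, O6 and C7 in turn. C7 now bears both ring oxygens, one hydrogen and the ester group, and it is a stereocentre as drawn. C8 is a ring carbonyl carbon, and the ring's carbon-carbon double bond joins C9 to C4, which keeps the phenyl ring.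

Barriers from the complex of the two partners, in electronic energy, in the gas phase, on geometries optimised at B3LYP-D3(BJ)/def2-SVP. The two molecules first bind to a complex that lies 10.8 kcal/mol below them at B3LYP-D3(BJ)/def2-SVP; the saddle point lies above that complex and 1.8 kcal/mol below the separated molecules: hence the barriers here count from the complex. The depth of the complex is no sharp number here: in a double-zeta basis close partners borrow each other's basis functions, and that lowers both the complex and the transition state by a few kcal/mol against the separated molecules.

This step's barrier reads 9.0 kcal/mol at B3LYP-D3(BJ)/def2-SVP and 10.1 kcal/mol at B3LYP-D3(BJ)/def2-TZVP, a move by +1.1 kcal/mol. The 248 steps of its class computed alike show +1.7 kcal/mol in the median for that change, eight of ten between +0.8 kcal/mol and +2.4 kcal/mol: this step lies inside that span. In eight of ten or more of these steps the class's median, added to the barrier at B3LYP-D3(BJ)/def2-SVP, gave the barrier at B3LYP-D3(BJ)/def2-TZVP to within 0.9 kcal/mol: on a next step of the class computed alike allow for that much. For this step too the sum came within the allowance: 10.7 kcal/mol, 0.6 kcal/mol from its barrier at B3LYP-D3(BJ)/def2-TZVP; with nothing added the two barriers lie 1.1 kcal/mol apart; this step is one of the 248 steps counted.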